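`N#[C:5]/[C:6](N)=[C:9](/N)[C:2]#N`

The bond to be made is C2-C5 and the bonds to be broken are C9-C2 and C6-C5, in the reaction `N#[C:5]/[C:6](N)=[C:9](/N)[C:2]#N>>N[C:6]#[C:9]N.N#[C:5][C:2]#N`. The bonds that change in this step: a carbon-carbon bond forms, two carbon-carbon bonds break and a carbon-carbon double bond becomes a triple bond; the members of its class, steps that start from one molecule, drawn from a public data set and recomputed here, share this pattern. Of a structure only the changing bonds, and which of them have an atom in common, decide on membership; 10 non-hydrogen atoms is the largest member's size. The reactant is a single molecule, an alkene with four substituents: the double bond joins C6 and C9, and each of these two carbons bears one amino group and one cyano group. The cyano carbons are C5, on C6, and C2, on C9, and as drawn the two cyano groups stand cis to each other across the double bond, as do the two amino groups. All four reacting atoms are carbon. C5 and C2 each carry a triple bond to nitrogen and are attached to the alkene by one single bond apiece. Those single bonds, C6-C5 and C9-C2, break. At the saddle point the reacting atoms C2, C5, C6 and C9 form a ring of four atoms. Two molecules result. In cyanogen the new C2-C5 bond links the two cyano carbons. In diaminoacetylene C9-C6 rises to a triple bond, and C6 and C9 each now bear one amino group and that triple bond. One level throughout, B3LYP-D3(BJ)/def2-SVP, gas phase, geometries and harmonic frequencies included; in this class one molecule passes through the saddle point; each barrier is taken from the minimum at the reactant end of the path. To the electronic barrier is added the change in zero-point energy, the energy that a molecule's vibrations keep even at absolute zero. This step's barrier goes from 92.5 kcal/mol in electronic energy to 90.5 kcal/mol with zero-point energy: by -2.0 kcal/mol. The class is counted over 52 steps: their median correction is -3.4 kcal/mol, and four in five of them fall between -3.9 kcal/mol and -2.8 kcal/mol; the step told here lies over that range. On a further step of the class take 3.4 kcal/mol off the electronic barrier and keep a margin of 0.6 kcal/mol: that held in at least four of five counted steps. Applied here the rule yields 89.1 kcal/mol, the calculation 90.5 kcal/mol; that leaves 1.4 kcal/mol, which is outside the margin.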